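A: The forecaster had the structures, the bonds that change, the level and the medium in front of it, and it had no number of the calculation.

B: Then show me the drawing.

A: The step as drawn is `CO[C:6]([O:9][CH2:2][C:4](C1CCCC1)=[CH2:7])=[S:1]>>CO[C:6](=[O:9])[S:1][CH2:7][C:4](C1CCCC1)=[CH2:2]`.

B: What kind of step is that?

A: As drawn, from left to right, this step is a concerted [3,3] rearrangement of an O-allylic thiono compound to the S-allylic thiolo compound.

B: Walk me through the left side.

A: C6 carries a methoxy group, O9 and a double bond to S1. O9 is joined to the methylene carbon C2, and C2 is joined to C4. C4 bears the cyclopentyl ring and a double bond to the methylene carbon C7. On the right side, S1 is joined to C7, C6 has a double bond to O9, and the carbon-carbon double bond lies between C2 and C4.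

B: So which bonds change?

A: S1-C7 forms and O9-C2 breaks. C6-O9 rises to a double bond and S1-C6 drops to a single bond. C2-C4 rises to a double bond and C4-C7 drops to a single bond.

B: What did the forecaster make of the energy?

A: The forecaster reasoned that a weak carbon-sulfur double bond would be traded for a strong carbon-oxygen double bond. It expected that exchange to make the step strongly exothermic. It reasoned that a large, soft sulfur end would ease the new bond. It thought the methoxy group would enrich the sulfur with electron density. The forecaster judged that the cyclopentyl group on C4 would have only a mild effect. It expected a barrier that gentle heating could pass.

B: And the transition state?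

A: The forecaster inferred an early transition state from that strong drive. It expected the O9-C2 bond to be stretched only modestly. It expected S1-C7 to be still long. It reasoned that the large radius of sulfur would keep that bond long.

B: Over to the calculation. What does the path look like?

A: The path runs in one stage. The saddle point carries a single imaginary frequency of 356i cm-1. There the reacting atoms form a ring of six atoms, in a chair.

B: Start with the bond that breaks.

A: The calculation starts from O9-C2 at 1.45 Å at the reactant end of the path. The optimised saddle point has O9-C2 at 1.94 Å at the transition state. The forecast of 2.05 Å for O9-C2 came out 0.11 Å too long, which counts as a hit.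

B: And the bond that forms?

A: The finished bond has S1-C7 at 1.84 Å at the product end of the path. The saddle point has S1-C7 at 2.64 Å at the transition state. The forecast of 2.55 Å for S1-C7 came out 0.09 Å too short, which counts as a hit.

B: Lengths are one measure. How far have the bonds come electronically?

A: By bond order is meant the Wiberg bond order in the IAO basis, by charge the IAO charge, at B3LYP-D3(BJ)/def2-SVP. The saddle point has a bond order of 0.27 for S1-C7 at the transition state and a bond order of 0.39 for O9-C2. The side around C6 shows a bond order of 1.42 for C6-O9 and a bond order of 1.35 for S1-C6. The side around C4 shows a bond order of 1.33 for C2-C4 and a bond order of 1.55 for C4-C7. S1-C7 has made 28% of its change in bond order, and O9-C2 has made 56% of its change in bond order. The two forming and breaking bonds have made 42% of their change in bond order on average. The blind forecast that the transition state would be early does not hold: the transition state is central.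

B: How do the two bonds compare along the way?

A: At the transition state, S1-C7 is less advanced than O9-C2. Along the path O9-C2 changes before S1-C7. In the vibration at the saddle point, O9-C2 makes up 72% of the stretching of the two forming and breaking bonds in the imaginary mode, and S1-C7 makes up 28% of the stretching of the two forming and breaking bonds in the imaginary mode.

B: What about the charges on the two heteroatoms?

A: Oxygen has a charge of -0.30 e on O9 at the reactant end of the path and then a charge of -0.41 e on O9 at the transition state. Sulfur has a charge of -0.22 e on S1 at the reactant end of the path and then a charge of -0.22 e on S1 at the transition state.

B: That leaves the energies.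

A: Energies are given in free energy (harmonic, 1 atm) at B3LYP-D3(BJ)/def2-TZVP//B3LYP-D3(BJ)/def2-SVP in the gas phase, unless something else is named, and a barrier is counted from the reactant at its lowest located minimum. For the step as a whole there is a reaction energy of -16.9 kcal/mol in free energy (harmonic, 1 atm) between the separate, relaxed molecules of the two sides at B3LYP-D3(BJ)/def2-TZVP//B3LYP-D3(BJ)/def2-SVP in the gas phase.

B: And how high is the climb?

A: The calculation gives a barrier in free energy (harmonic, 1 atm) above the reactant at its lowest located minimum at B3LYP-D3(BJ)/def2-TZVP//B3LYP-D3(BJ)/def2-SVP in the gas phase that comes to 23.6 kcal/mol. The blind forecast of 26.0 kcal/mol for the barrier in free energy (harmonic, 1 atm) above the reactant at its lowest located minimum at B3LYP-D3(BJ)/def2-TZVP//B3LYP-D3(BJ)/def2-SVP in the gas phase came out 2.4 kcal/mol too high. For steps of this kind the more reliable ωB97M-V/def2-TZVP puts the barrier about 7 kcal/mol higher than B3LYP-D3(BJ)/def2-TZVP does.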